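`C[C@:1]1([CH:3]=O)[CH:7]=[CH:2][CH:6]=[C:4]1[N+](=O)[O-]`

I have to make C3-C4 and break C3-C1, and this is the step as drawn: `C[C@:1]1([CH:3]=O)[CH:7]=[CH:2][CH:6]=[C:4]1[N+](=O)[O-]>>C[C:1]1=[CH:7][CH:2]=[CH:6][C@@:4]1([N+](=O)[O-])[CH:3]=O`. First I read the ring. It has five members: C1, C7, C2, C6 and C4. C1 carries a methyl group and the aldehyde carbon C3. C4 carries the nitro group. C1 and C4 are direct neighbours in the ring, so C3 has to travel one ring position. On the left the ring has two double bonds, one between C7 and C2, one between C6 and C4. On the right it has two double bonds again, at other places. C1-C7 rises to a double bond. C6-C2 rises to a double bond. C4-C6 drops to a single bond. C2-C7 drops to a single bond.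

C1 starts with four carbon neighbours and is left with three. C4 starts with three neighbours, one of them the nitrogen of the nitro group, and gains C3 as a fourth. The aldehyde group stays whole: C3 keeps its oxygen and its hydrogen. The methyl group stays on C1 and the nitro group stays on C4. The stereocentre is C1 on the left and C4 on the right.

The step drawn here, read from left to right, is a [1,5]-sigmatropic shift of an acyl group around a cyclopentadiene ring.

From here on I work with computed values. The level is B3LYP-D3(BJ)/def2-SVP in the gas phase and the energies are given in electronic energy, unless something else is named; a barrier is counted from the minimum at the reactant end of the path. By bond order is meant the Wiberg bond order in the IAO basis, by charge the IAO charge.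

I take C3 and its two partners, C1 and C4. 2% into the stretch of the path in which the bonds change, the electronic energy at B3LYP-D3(BJ)/def2-SVP in the gas phase stands at 3.6 kcal/mol above the minimum at the reactant end of the path; C3-C4 is 2.31 Å long (bond order 0.06), C3-C1 is 1.58 Å long (0.84).

I stay with C3-C4 and C3-C1 and take the next point. 50% into that stretch the energy stands at 15.1 kcal/mol; C3-C4 is 2.02 Å long (bond order 0.25), C3-C1 is 1.84 Å long (0.53).

The point at 50% of that stretch is not the path's end: its energy stands 11.1 kcal/mol above the minimum at the product end of the path. The step has a reaction energy in electronic energy between the minima at the two ends of the path at B3LYP-D3(BJ)/def2-SVP in the gas phase that comes to 4.0 kcal/mol.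

Where does the transition state lie? The transition state comes at 58% of the stretch of the path in which the bonds change. The two forming and breaking bonds have made 53% of their change in bond order at the transition state, on average: by that measure (under 40% early, over 60% late) it is central; where it lies on the way, in per cent of the stretch, is another measure. The path has a single stage.

How high is that saddle point? The climb comes out as a barrier of 16.8 kcal/mol in electronic energy above the minimum at the reactant end of the path at B3LYP-D3(BJ)/def2-SVP in the gas phase. Beside it stands a barrier of 17.5 kcal/mol in electronic energy above the minimum at the reactant end of the path at ωB97M-V/def2-TZVP//B3LYP-D3(BJ)/def2-SVP in the gas phase.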